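`C/[CH:9]=[CH:4]\[CH2:3][O:8]/[CH:2]=[CH:6]/c1ccc(C#N)cc1`

The bonds change in a ring of six atoms at the saddle point, C6, C2, O8, C3, C4 and C9, in the step `C/[CH:9]=[CH:4]\[CH2:3][O:8]/[CH:2]=[CH:6]/c1ccc(C#N)cc1>>C[C@H:9]([CH:4]=[CH2:3])[C@@H:6](c1ccc(C#N)cc1)[CH:2]=[O:8]`. The step drawn here, read from left to right, is a Claisen-type [3,3]-sigmatropic rearrangement of an allyl vinyl or allyl aryl ether, sulfide or amine. In the reactant, O8 links two carbon chains. On one side stands the methylene carbon C3, bonded to C4, and C4 is double-bonded to C9, which bears a methyl group. On the other side stands C2, double-bonded to C6, which carries a benzene ring with a cyano group opposite the point of attachment. C6-C9 forms and O8-C3 breaks. C2-O8 rises to a double bond and C3-C4 rises to a double bond, while C6-C2 and C4-C9 each drop to a single bond. The product is thus an aldehyde at C2 with a terminal vinyl group on C9. At the saddle point the six atoms of the ring lie in a chair.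

The saddle point and the minima on both sides were optimised at B3LYP-D3(BJ)/def2-SVP in the gas phase, and every other level is a single point on those structures. How high does the saddle point lie at each level, where does the product lie, and how far apart do the levels place the barriers? Unless the sentence names something else, read every energy as electronic energy at B3LYP-D3(BJ)/def2-SVP in the gas phase and every barrier as measured from the reactant at its lowest located minimum.

On the level of the optimisation, the step has a 25.2 kcal/mol barrier at B3LYP-D3(BJ)/def2-SVP in the gas phase, in electronic energy, above the reactant at its lowest located minimum. The first single point gives a 31.4 kcal/mol barrier at B3LYP/def2-SVP//B3LYP-D3(BJ)/def2-SVP in the gas phase, in electronic energy, above the reactant at its lowest located minimum. The second gives a 31.0 kcal/mol barrier at M06-2X/6-311+G(d,p)//B3LYP-D3(BJ)/def2-SVP in the gas phase, in electronic energy, above the reactant at its lowest located minimum.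

Now the product against the reactant. The optimisation's level gives a reaction energy of -10.7 kcal/mol at B3LYP-D3(BJ)/def2-SVP in the gas phase, in electronic energy, between the reactant and the product, each at its lowest located minimum. The first single point gives a reaction energy of -5.2 kcal/mol at B3LYP/def2-SVP//B3LYP-D3(BJ)/def2-SVP in the gas phase, in electronic energy, between the reactant and the product, each at its lowest located minimum. The second gives a reaction energy of -13.1 kcal/mol at M06-2X/6-311+G(d,p)//B3LYP-D3(BJ)/def2-SVP in the gas phase, in electronic energy, between the reactant and the product, each at its lowest located minimum.

How large is the shift in the barrier at each single point? Taking the levels in the same order, with B3LYP-D3(BJ)/def2-SVP as the reference, B3LYP/def2-SVP//B3LYP-D3(BJ)/def2-SVP gives a barrier, counted from the reactant at its lowest located minimum, that is 6.2 kcal/mol higher, in electronic energy in the gas phase. For the second single point, with B3LYP-D3(BJ)/def2-SVP as the reference, M06-2X/6-311+G(d,p)//B3LYP-D3(BJ)/def2-SVP gives a barrier, counted from the reactant at its lowest located minimum, that is 5.8 kcal/mol higher, in electronic energy in the gas phase.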